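Which bonds have to be made and broken can be read from the labels in `[H]/[N:3]=[C:4](\[NH2:5])[N:1](O)[C:6]#N>>O[N:1]=[C:4]=[NH:3].N#[C:6][NH2:5]`. The steps classed with this one are steps that start from one molecule, taken from a public data set and computed anew; they share one pattern of bonds with it: a carbon-nitrogen bond forms, two carbon-nitrogen bonds break and a carbon-nitrogen single bond becomes a double bond. The sorting looks at the changing bonds and at which of them share an atom, at nothing beyond in the molecule; the members hold up to 10 non-hydrogen atoms. The new bond is N5-C6, and the two bonds lost are N1-C6 and C4-N5. The reactant is an open-chain guanidine whose central carbon, C4, is bonded to three nitrogens. N3 is an imine nitrogen, drawn with a double bond to C4 and carrying one hydrogen. N5 is an amino nitrogen with two hydrogens. N1 is bonded to C4, to a hydroxy group and to the cyano carbon C6, which is triply bonded to an unlabelled terminal nitrogen. In the drawing, N5 and C6 are three bonds apart, by way of C4 and N1. N1-C4 rises to a double bond. The one molecule gives two: a carbodiimide in which C4 is doubly bonded to N1, which bears the hydroxy group, and to N3, which bears one hydrogen; and cyanamide, in which the amino nitrogen N5 now stands on C6. At the saddle point, four of the five labelled atoms form a ring, and the other labelled atom lies outside it. Counted from the minimum at the reactant end of the path: electronic energies, gas phase, geometries from B3LYP-D3(BJ)/def2-SVP throughout. -0.7 kcal/mol: by so much this step's barrier moves from M06-2X/def2-TZVP, 71.6 kcal/mol, to ωB97M-V/def2-TZVP, 70.9 kcal/mol. In its class, 162 steps computed alike, the same change comes to -1.2 kcal/mol in the median and to between -1.9 kcal/mol and -0.5 kcal/mol in eight of ten: this step lies inside that span. What carries over to a next step computed alike is the barrier at M06-2X/def2-TZVP plus the class's median, with an allowance of 0.7 kcal/mol, as an estimate of the barrier at ωB97M-V/def2-TZVP: eight of ten or more of the counted steps lay inside. For this step the sum of 71.6 kcal/mol and the median is 70.4 kcal/mol; the barrier at ωB97M-V/def2-TZVP is 70.9 kcal/mol, 0.5 kcal/mol away, within the allowance; without the median the distance is 0.7 kcal/mol. The 162 steps counted include this step.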